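Start with what sits at the reacting atoms in `C[CH:6]=[N+:8]=[N-:2].CN(C)C(=O)[C:5]#[N:9]>>CN(C)C(=O)[C:5]1=[N:9][N:2]=[N:8][C@@H:6]1C`. As drawn, from left to right, this step is a 1,3-dipolar cycloaddition of a diazo compound to a nitrile.

What does the left-hand molecule carry? C6 bears a methyl group and one hydrogen, and it is doubly bonded to N8, which carries the formal positive charge as drawn. N8 is doubly bonded in turn to the terminal N2, which carries the formal negative charge. The diazo unit is this chain of three atoms, C6, N8 and N2, with one carbon substituent on its carbon end. And the partner? Its cyano group has C5 triply bonded to N9. N9 is terminal, with nothing else on it, and C5 is attached directly to the carbonyl carbon of a dimethylamide group. The carbonyl group and the amide nitrogen take part in no bond change as drawn.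

Which bonds must change? You join the two ends of the diazo unit to the two atoms of the cyano group. C6-C5 forms and N2-N9 forms: two new bonds link the molecules. C6-N8 drops to a single bond, and C5-N9 drops to a double bond. N8-N2 is drawn double on both sides of the arrow. At the saddle point, the reacting atoms C6, N8, N2, N9 and C5 form a ring of five atoms.

And what is new in the product? A five-membered ring with N9, N2 and N8 in a row. C5 bears the dimethylamide group, and C6, a stereocentre as drawn, bears the methyl group and one hydrogen.

On geometries from B3LYP-D3(BJ)/def2-SVP throughout: electronic energies in the gas phase, with barriers from the separated molecules. This step's barrier reads 7.0 kcal/mol at B3LYP-D3(BJ)/def2-SVP and 10.3 kcal/mol at B3LYP-D3(BJ)/def2-TZVP, a move by +3.3 kcal/mol. Among the 47 steps of its class computed alike the median move is +3.2 kcal/mol; between +2.3 kcal/mol and +7.0 kcal/mol lie eight of ten: this step lies inside that span. A next step of this class computed alike: its barrier at B3LYP-D3(BJ)/def2-SVP plus the class's median, give or take 3.8 kcal/mol, is what to expect at B3LYP-D3(BJ)/def2-TZVP: it held in eight of ten or more of these steps. For this step too the sum came within the allowance: 10.2 kcal/mol, 0.1 kcal/mol from its barrier at B3LYP-D3(BJ)/def2-TZVP; without the median added the miss is 3.3 kcal/mol; this step is one of the 47 steps counted.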